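`CCOC(=O)[C:1]1([N+:9](=[O:2])[O-:8])CCCC[CH2:6]1>>CCOC(=O)[C:1]1=[CH:6]CCCC1.[N:9](=[O:2])[OH:8]`

`CC(=O)OC[C:1]1([N+:9](=[O:2])[O-:8])CCCC[CH2:6]1>>CC(=O)OC[C:1]1=[CH:6]CCCC1.[N:9](=[O:2])[OH:8]`

As drawn, from left to right, either reaction is a five-centre loss of nitrous acid from a nitroalkane.

Both reactions start from the same framework, a saturated ring of six carbon atoms. In each reactant the ring atom C1 bears a nitro group, made up of nitrogen N9 and oxygens O2 and O8, and one further group. The adjacent ring carbon C6 carries two hydrogens, one of them H6. The same bonds change in both reactions: H6-O8 forms, H6-C6 breaks, C1-N9 breaks, and C6-C1 rises to a double bond. H6 passes from C6 to an oxygen of the nitro group, and the nitrogen with its two oxygens leaves the ring. The one group that is changed is the further group on C1, and it stands directly on this reacting atom. In the ethoxycarbonyl member it is an ester group joined to C1 through its carbonyl carbon, with an ethoxy oxygen on that carbon. In the acetoxymethyl member it is a methylene carbon joined to C1, and this methylene bears the oxygen of an acetate group. Each reaction gives nitrous acid, which holds N9, O2, O8 and H6, and a cyclohexene that keeps the changed group on C1.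

All barriers here are electronic energies in the gas phase; both levels use one set of geometries, optimised at B3LYP-D3(BJ)/def2-SVP; no lower barrier is named where the two lie within 1.0 kcal/mol; a barrier means, for both members, the height above the reactant at its lowest located minimum. The barriers at B3LYP-D3(BJ)/def2-SVP are 41.5 kcal/mol for the ethoxycarbonyl member and 44.7 kcal/mol for the acetoxymethyl member, a gap of 3.2 kcal/mol with the ethoxycarbonyl member as the lower. The ethoxycarbonyl member's barrier stands at 46.3 kcal/mol and the acetoxymethyl member's at 48.2 kcal/mol at ωB97M-V/def2-TZVP; between the two lies a gap of 1.9 kcal/mol, the ethoxycarbonyl member being the lower. The ethoxycarbonyl member's barrier moves by +4.8 kcal/mol from B3LYP-D3(BJ)/def2-SVP to ωB97M-V/def2-TZVP, the acetoxymethyl member's by +3.5 kcal/mol; the gap between the two, counted as the acetoxymethyl member's barrier less the ethoxycarbonyl member's, changes from +3.2 kcal/mol to +1.9 kcal/mol, by 1.3 kcal/mol. Over 88 counted pairs, made of 93 reactions of this class, the same change of level moves a barrier by 3.4 kcal/mol in the median and a pair's gap by 0.5 kcal/mol, sizes without sign; eight of ten gaps move by 1.3 kcal/mol or less; the order that is called at B3LYP-D3(BJ)/def2-SVP, in 46 pairs, stands at ωB97M-V/def2-TZVP in 38, is turned round in none and is too close to call in 8; this pair is among those counted. If a further pair of this class is in question, the gap at ωB97M-V/def2-TZVP is usually found within 1.3 kcal/mol of the gap at B3LYP-D3(BJ)/def2-SVP; the barriers themselves move at least twice as far: 3.4 kcal/mol in the median against 0.5 kcal/mol; how true either level is lies outside these numbers. For this pair the gap's move is 1.3 kcal/mol: within the 1.3 kcal/mol that covers eight cases of ten; the ethoxycarbonyl member has the lower barrier at B3LYP-D3(BJ)/def2-SVP and at ωB97M-V/def2-TZVP alike: the order holds.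

How often such an estimate holds was counted on some computed cases of the class; for further cases it may hold less often.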